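`[CH:4]#[N+:2][CH2-:5].COC(OC)[C:7]#[CH:6]>>COC(OC)[C:7]1=[CH:6][CH:4]=[N:2][CH2:5]1`

`[CH:4]#[N+:2][CH2-:5].N#Cc1cccc([C:7]#[CH:6])c1>>N#Cc1cccc([C:7]2=[CH:6][CH:4]=[N:2][CH2:5]2)c1`

Read from left to right, both reactions drawn here are of one class: each is a 1,3-dipolar cycloaddition of a nitrile ylide to an alkyne.

The two structures differ at one position, the group on C7: the dimethoxymethyl member carries there a carbon bearing two methoxy groups and one hydrogen, and the 3-cyanophenyl member carries a benzene ring with a cyano group meta to the point of attachment. One partner, common to both reactions, is the nitrile ylide, in which N2 bears the formal positive charge and stands between two carbons: C4, which has one hydrogen and a triple bond to N2, and C5, a methylene end with the formal negative charge. The other partner is a terminal alkyne, whose C6 carries a hydrogen. In both reactions two bonds form, C4-C6 and C5-C7, and none breaks as drawn. The varied group thus sits directly on C7, an atom that takes on a new bond, and the cyano group of the 3-cyanophenyl member lies further off, on the benzene ring. Each product is a five-membered ring of C7, C6, C4, N2 and C5. C6-C7, triple in the alkyne, is a double bond in this ring, and N2 carries a second double bond of the ring.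

Every barrier below is computed at B3LYP-D3(BJ)/def2-SVP in the gas phase; the zero of both barriers is the separated molecules; each structure is optimised at B3LYP-D3(BJ)/def2-SVP, and the harmonic frequencies are computed on it at the same level; no lower barrier is named where the two lie within 1.0 kcal/mol; to get the zero-point-corrected energy, the harmonic vibrations' zero-point energy is added to the electronic energy.

In electronic energy, the dimethoxymethyl member has a barrier of 3.5 kcal/mol and the 3-cyanophenyl member one of 4.6 kcal/mol; between the two lies a gap of 1.1 kcal/mol, the dimethoxymethyl member being the lower.

For the dimethoxymethyl member the barrier in the zero-point-corrected energy is 4.7 kcal/mol, for the 3-cyanophenyl member it is 5.5 kcal/mol; with 0.8 kcal/mol between the two, the barriers are too close to call.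

From electronic energy to the zero-point-corrected energy the dimethoxymethyl member's barrier moves by +1.2 kcal/mol and the 3-cyanophenyl member's by +0.9 kcal/mol; the gap, the 3-cyanophenyl member's barrier less the dimethoxymethyl member's, goes from +1.1 kcal/mol to +0.8 kcal/mol: a move of 0.3 kcal/mol.

Taking the counted pairs of the class together, 136 pairs of 153 reactions, the sizes of the moves have these medians: 0.9 kcal/mol for a barrier, 0.2 kcal/mol for a gap; for eight of ten gaps the move is 0.4 kcal/mol or less; 99 of the pairs have a gap that is called in electronic energy: in the zero-point-corrected energy the order is kept in 94 of these, turned round in none and too close to call in 5; this pair is among those counted.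

Where a further pair of the class comes in, the gap in the zero-point-corrected energy is usually found within 0.4 kcal/mol of the gap in electronic energy; against a gap's 0.2 kcal/mol, a barrier's own median move is 0.9 kcal/mol: twice as much or more; none of these numbers says how accurate the harmonic treatment is.

For this pair the gap's move is 0.3 kcal/mol: within the 0.4 kcal/mol that covers eight cases of ten; and the order that is called in electronic energy cannot be called in the zero-point-corrected energy.

How often such an estimate holds was counted on some computed cases of the class; for further cases it may hold less often.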